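On seeing `C[C:6](C)=[N:4]/[C:9](N)=[C:5](\C)O>>C[C:6]1(C)[N:4]=[C:9](N)[C:5]1(C)O`, the forecaster thought of an electrocyclic ring closure of a four-atom conjugated chain. As drawn, C6 carries two methyl groups and a double bond to N4. N4 is singly bonded to C9, and C9 bears an amino group and a double bond to C5. C5 bears a methyl group and a hydroxyl group. Joining C5 to C6 closes a ring of four atoms: C5, C6, N4 and C9. C5-C6 forms and C9-N4 rises to a double bond. C9-C5 drops to a single bond, and C6-N4 drops to a single bond.

The forecaster reasoned that this kind of closure would be intrinsically costly. The two ends of the chain would have to approach while the chain twisted. The forecaster argued that the amino group on C9 would enrich C5 with electron density and that N4 would withdraw density from C6. That polar character in the forming C5-C6 bond should lower the barrier relative to an unsubstituted hydrocarbon diene. The forecaster judged that the barrier should come from weighing this help against the intrinsic cost. The forecaster expected the closure to end uphill, and it concluded that the transition state should resemble the product. The C5-C6 distance should then be short at the saddle point, and the ring should be close to formed. The transition state would thus be late.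

In the calculation, the path has a single stage, with a single imaginary frequency of 305i cm-1. The ring-closing contact stands at a C5-C6 distance of 2.23 Å at the transition state. The forecast of 2.05 Å for C5-C6 is 0.18 Å shorter than the calculated value. The same bond then reaches a C5-C6 distance of 1.60 Å at the product end of the path.

As for the energies, unless something else is named, an energy here is an electronic energy at ωB97M-V/def2-TZVP on geometries from B3LYP-D3(BJ)/def2-SVP in the gas phase, and a barrier is counted from the minimum at the reactant end of the path. The climb comes out as a 33.6 kcal/mol barrier in electronic energy above the minimum at the reactant end of the path at ωB97M-V/def2-TZVP//B3LYP-D3(BJ)/def2-SVP in the gas phase. The blind forecast of 41.0 kcal/mol for the barrier in electronic energy above the minimum at the reactant end of the path at ωB97M-V/def2-TZVP//B3LYP-D3(BJ)/def2-SVP in the gas phase lies 7.4 kcal/mol over the calculated value.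

How far have the four bonds come at the saddle point? By bond order is meant the Wiberg bond order in the IAO basis, by charge the IAO charge, at B3LYP-D3(BJ)/def2-SVP. The two carbon-carbon bonds show C5-C6 with a bond order of 0.42 at the transition state and C9-C5 with a bond order of 1.20. The two carbon-nitrogen bonds show C9-N4 with a bond order of 1.46 and C6-N4 with a bond order of 1.29. C5-C6 has made 43% of its change in bond order. Concerning the position along the path, the blind forecast that the transition state would be late does not hold: the saddle point is central.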